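`CC(=O)[C:9]1=[C:3](C)[C@@H:2]2CC[C@H:6]1[C:4]2=[O:7]>>CC(=O)[C:9]1=[CH:6]CC[CH:2]=[C:3]1C.[C-:4]#[O+:7]`

`COC(OC)[C:9]1=[C:3](C)[C@H:2]2CC[C@@H:6]1[C:4]2=[O:7]>>COC(OC)[C:9]1=[CH:6]CC[CH:2]=[C:3]1C.[C-:4]#[O+:7]`

Read from left to right, both reactions drawn here are of one class: each is a cheletropic loss of carbon monoxide from a cyclic ketone to a diene.

One swap separates the two: the acetyl member has an acetyl group on C9, and the dimethoxymethyl member has a carbon bearing two methoxy groups and one hydrogen there. Nothing else in the reactants differs. Each reactant is a bicyclic ketone: a six-membered ring with a ketone carbon as a one-atom bridge across it. Note for later: C4 is that bridge, double-bonded to O7 and joined to the bridgehead carbons C2 and C6. The ring's double bond is C3-C9, with a methyl group on C3, and two methylene carbons make up the far side of the ring. In both reactions, C2-C4 and C6-C4 break, and no bond forms between atoms that were apart. C2-C3 rises to a double bond, C9-C6 rises to a double bond, C4-O7 rises to a triple bond, and C3-C9 drops to a single bond. So the varied group is on an atom that stays bonded to both ring neighbours, C3 and C6. C9 is next to bridgehead C6, which is one of the two atoms that part from C4. The products are carbon monoxide, made of C4 and O7, and a diene: a six-membered ring that keeps the methyl group on C3 and the varied group on C9.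

The energies at both levels rest on the geometries optimised at B3LYP-D3(BJ)/def2-SVP; a gap is called only where it is larger than 1.0 kcal/mol; electronic energy and the gas phase hold for every barrier here; for either member a barrier is the height above the reactant at its lowest located minimum.

The acetyl member's barrier stands at 35.8 kcal/mol and the dimethoxymethyl member's at 35.7 kcal/mol at B3LYP-D3(BJ)/def2-SVP: the two lie 0.1 kcal/mol apart, too close to call.

At ωB97M-V/def2-TZVP the calculation gives 38.7 kcal/mol for the acetyl member and 40.1 kcal/mol for the dimethoxymethyl member, a gap of 1.4 kcal/mol with the acetyl member as the lower.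

Between B3LYP-D3(BJ)/def2-SVP and ωB97M-V/def2-TZVP the two barriers move by +2.9 kcal/mol (the acetyl member) and +4.4 kcal/mol (the dimethoxymethyl member): the gap (the dimethoxymethyl member's barrier less the acetyl member's) goes from -0.1 kcal/mol to +1.4 kcal/mol and so moves by 1.5 kcal/mol.

For the 320 pairs counted in this class, which 264 reactions make up, the median size of a barrier's move is 2.5 kcal/mol, that of a gap's move 0.4 kcal/mol; 0.8 kcal/mol or less holds for eight of ten gaps; of the 131 pairs whose gap is called at B3LYP-D3(BJ)/def2-SVP, the order is kept at ωB97M-V/def2-TZVP by 107, turned round by none and too close to call for 24; this pair is among those counted.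

If a further pair of this class is in question, the estimate of the gap at ωB97M-V/def2-TZVP is the gap at B3LYP-D3(BJ)/def2-SVP, to within 0.8 kcal/mol in eight cases of ten; a single barrier is another matter: its median move, 2.5 kcal/mol, is at least twice the gap's, 0.4 kcal/mol; how true either level is lies outside these numbers.

This pair's own move of the gap, 1.5 kcal/mol, lies beyond the 0.8 kcal/mol of eight in ten; too close to call at B3LYP-D3(BJ)/def2-SVP, the pair's order is called at ωB97M-V/def2-TZVP: the acetyl member has the lower barrier.

How often such an estimate holds was counted on some computed cases of the class; for further cases it may hold less often.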